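What bonds change in the step `CO/[CH:4]=[CH:6]/[CH2:9][SiH:3](C)C>>CO[C@@H:4]([CH:6]=[CH2:9])[SiH:3](C)C`, and what barrier does the calculation give for it?

C4 carries a methoxy group through its oxygen, one hydrogen and a double bond to C6. C6 carries one hydrogen and, as its other neighbour, the methylene carbon C9. C9 carries two hydrogens and the silicon atom Si3, and Si3 carries one hydrogen and two methyl groups. The methoxy group and C9 stand trans across the double bond as drawn. The reactant is thus an open three-carbon chain, C4, C6, C9, with oxygen on one end and silicon on the other, and it contains no ring. As drawn, from left to right, this step is a 1,3-silyl shift of an allylsilane.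

Four bonds of the chain and the silicon atom are involved. Si3-C9 breaks and Si3-C4 forms in the same step, which places silicon on the opposite end of the chain. Within the chain, C6-C4 drops to a single bond and C9-C6 rises to a double bond. The carbon-oxygen bond at C4 stands on neither side of this list of changes, and silicon keeps its hydrogen and both methyl groups. What is new in the product is the Si3-C4 bond and the double bond C9-C6: C4 now bears the methoxy group, one hydrogen, the silicon atom and a vinyl group, and it is drawn as a stereocentre with one defined configuration, while C9 is a methylene end.

Barriers from the reactant at its lowest located minimum, in electronic energy, in the gas phase, on geometries optimised at B3LYP-D3(BJ)/def2-SVP. This step's barrier reads 57.5 kcal/mol at B3LYP-D3(BJ)/def2-SVP and 55.5 kcal/mol at ωB97M-V/def2-TZVP, a move by -2.0 kcal/mol. For that change the class's median is -1.5 kcal/mol over 138 steps computed alike; eight of ten lie between -2.7 kcal/mol and 0.0 kcal/mol; this step lies inside that span. Add the class's median to a barrier at B3LYP-D3(BJ)/def2-SVP: in eight of ten or more of these steps the sum lay within 1.5 kcal/mol of the barrier at ωB97M-V/def2-TZVP; on a next step of the class allow for as much. On this step itself 57.5 kcal/mol with the median added gives 56.0 kcal/mol, 0.5 kcal/mol from the 55.5 kcal/mol at ωB97M-V/def2-TZVP: within that allowance; with nothing added the two barriers lie 2.0 kcal/mol apart; this step is one of the 138 steps counted.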